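`Fc1ccc([C:5]#[N+:4][O-:3])cc1.C[C:7]#[CH:9]>>C[c:7]1[o:3][n:4][c:5](-c2ccc(F)cc2)[cH:9]1`

`C[Si](C)(C)[C:5]#[N+:4][O-:3].C[C:7]#[CH:9]>>C[Si](C)(C)[c:5]1[n:4][o:3][c:7](C)[cH:9]1`

Read from left to right, both reactions drawn here are of one class: each is a 1,3-dipolar cycloaddition of a nitrile oxide to an alkyne.

One group separates the two reactions: the substituent on C5 of the nitrile oxide is a 4-fluorophenyl group in the 4-fluorophenyl member and a trimethylsilyl group in the trimethylsilyl member. In the 4-fluorophenyl member, C5 carries a benzene ring through one ring carbon, and fluorine stands on the ring carbon opposite that point of attachment. In the trimethylsilyl member, C5 carries a silicon atom with three methyl groups. Each nitrile oxide is a chain of C5, N4 and O3, drawn with a triple bond C5-N4, a positive charge on N4 and a negative charge on O3. The partner in both members is propyne, a terminal alkyne whose C7 bears a methyl group and whose C9 bears a hydrogen. In both reactions two new bonds form: C5-C9 closes at one end of the chain and O3-C7 at the other. No bond breaks in the drawing. The triple bonds C5-N4 and C9-C7 stand in the products as ring bonds. The changed group sits directly on C5, an atom that gains a bond. Each product is an uncharged five-membered isoxazole ring of O3, N4, C5, C9 and C7, with the methyl group on C7, a hydrogen on C9 and the varied group on C5.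

The kind of energy and the medium stay the same throughout: electronic energy, in the gas phase; the geometries come from B3LYP-D3(BJ)/def2-SVP for both levels; a barrier means, for both members, the height above the separated molecules; at 1.0 kcal/mol or less a gap counts as too close to call. At B3LYP/def2-SVP the calculation gives 16.0 kcal/mol for the 4-fluorophenyl member and 21.7 kcal/mol for the trimethylsilyl member; the 4-fluorophenyl member's is the lower by 5.7 kcal/mol. At B3LYP-D3(BJ)/def2-SVP, the 4-fluorophenyl member has a barrier of 10.6 kcal/mol and the trimethylsilyl member one of 15.8 kcal/mol; between the two lies a gap of 5.2 kcal/mol, the 4-fluorophenyl member being the lower. Between B3LYP/def2-SVP and B3LYP-D3(BJ)/def2-SVP the two barriers move by -5.4 kcal/mol (the 4-fluorophenyl member) and -5.9 kcal/mol (the trimethylsilyl member); taken as the trimethylsilyl member's barrier less the 4-fluorophenyl member's, the gap is +5.7 kcal/mol at B3LYP/def2-SVP and +5.2 kcal/mol at B3LYP-D3(BJ)/def2-SVP, a move of 0.5 kcal/mol. Taking the counted pairs of the class together, 101 pairs of 82 reactions, the same change of level moves a barrier by 6.1 kcal/mol in the median and a pair's gap by 0.5 kcal/mol, sizes without sign; eight of ten gaps move by 1.0 kcal/mol or less; of the 51 pairs whose gap is called at B3LYP/def2-SVP, the order at B3LYP-D3(BJ)/def2-SVP is the same in 40, the reverse in none and too close to call in 11; the count takes in this pair too. When a further pair of the class is taken up, what the gap is at B3LYP/def2-SVP serves as the estimate at B3LYP-D3(BJ)/def2-SVP, and eight of ten stay within 1.0 kcal/mol of that; a single barrier is another matter: its median move, 6.1 kcal/mol, is at least twice the gap's, 0.5 kcal/mol; these numbers are on the change of level alone, not on how true either level is. For this pair the gap's move is 0.5 kcal/mol: within the 1.0 kcal/mol that covers eight cases of ten; the order of the two holds, with the 4-fluorophenyl member the lower at B3LYP/def2-SVP as at B3LYP-D3(BJ)/def2-SVP.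

How often such an estimate holds was counted on some computed cases of the class; for further cases it may hold less often.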